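`C[S@:9](=[O:7])[C@:6]1(C2CCCC2)CC[CH2:3]1`

I start with the drawing. The sulfur S9 carries a methyl group and the oxygen O7, and it is bonded to C6. C6 also carries a cyclopentyl group. The carbon ring that contains C6 has four atoms. C3 is the ring neighbour of C6, and it holds H3. I write the step down: `C[S@:9](=[O:7])[C@:6]1(C2CCCC2)CC[CH2:3]1>>C[S:9][OH:7].C1CCC([C:6]2=[CH:3]CC2)C1`. The step drawn here, read from left to right, is a sulfoxide syn elimination.

Now the bookkeeping. H3-O7 forms. H3-C3 breaks. C6-S9 breaks. C3-C6 rises to a double bond. O7-S9 drops to a single bond. On the right I see two molecules. One is the ring with its double bond, still bearing the cyclopentyl group. The other is a small fragment in which S9 holds the methyl group and O7, and O7 holds the former H3.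

I have my questions. How high is the saddle point on this path? From which starting point do I count it? Does the number stay put when the method changes? And where does the step end?

I need a convention here: unless the sentence names something else, read every energy as electronic energy at ωB97M-V/def2-TZVP on geometries from B3LYP-D3(BJ)/def2-SVP in the gas phase and every barrier as measured from the reactant at its lowest located minimum. The calculation finds a barrier of 38.6 kcal/mol at ωB97M-V/def2-TZVP//B3LYP-D3(BJ)/def2-SVP in the gas phase, in electronic energy, above the reactant at its lowest located minimum.

Now the zero. The path has a minimum of its own at the reactant end, and I can count from that one too. I switch zero, and the saddle point has a barrier of 38.3 kcal/mol at ωB97M-V/def2-TZVP//B3LYP-D3(BJ)/def2-SVP in the gas phase, in electronic energy, above the minimum at the reactant end of the path.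

Now the method. I hold the geometries and change only the energy evaluation: one set of structures, the saddle point and the minima on both sides as optimised at B3LYP-D3(BJ)/def2-SVP, gives a barrier in electronic energy above the reactant at its lowest located minimum in the gas phase of 26.3 kcal/mol at B3LYP-D3(BJ)/def2-SVP, 28.5 kcal/mol at PBE0-D3(BJ)/def2-SVP, 33.3 kcal/mol at ωB97X-D/6-311+G(d,p), 38.2 kcal/mol at ωB97X-D/def2-TZVP and 38.6 kcal/mol at ωB97M-V/def2-TZVP. I measure each shift against the geometry's own level. I take one method, and going from B3LYP-D3(BJ)/def2-SVP to PBE0-D3(BJ)/def2-SVP//B3LYP-D3(BJ)/def2-SVP, in electronic energy in the gas phase, raises the barrier, counted from the reactant at its lowest located minimum, by 2.2 kcal/mol. I take the next one, and going from B3LYP-D3(BJ)/def2-SVP to ωB97X-D/6-311+G(d,p)//B3LYP-D3(BJ)/def2-SVP, in electronic energy in the gas phase, raises the barrier, counted from the reactant at its lowest located minimum, by 7.0 kcal/mol. I take a third, and going from B3LYP-D3(BJ)/def2-SVP to ωB97X-D/def2-TZVP//B3LYP-D3(BJ)/def2-SVP, in electronic energy in the gas phase, raises the barrier, counted from the reactant at its lowest located minimum, by 11.9 kcal/mol.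

I open with one continuum model, and the barrier, counted from the reactant at its lowest located minimum, rises by 2.3 kcal/mol on the way from the gas phase into a conductor-like polarizable continuum model of acetonitrile, at B3LYP-D3(BJ)/def2-SVP, in electronic energy. The second model of that solvent comes next, and the barrier, counted from the reactant at its lowest located minimum, rises by 1.3 kcal/mol on the way from the gas phase into the SMD (solvation model based on density) continuum model of acetonitrile, at B3LYP-D3(BJ)/def2-SVP, in electronic energy. Then I change the solvent, and the barrier, counted from the reactant at its lowest located minimum, rises by 1.2 kcal/mol on the way from the gas phase into a conductor-like polarizable continuum model of toluene, at B3LYP-D3(BJ)/def2-SVP, in electronic energy. I close with its second model, and the barrier, counted from the reactant at its lowest located minimum, moves by 0.4 kcal/mol on the way from the gas phase into the SMD (solvation model based on density) continuum model of toluene, at B3LYP-D3(BJ)/def2-SVP, in electronic energy: the two values count as about the same.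

Now the end of the path. The step has a 7.2 kcal/mol reaction energy at B3LYP-D3(BJ)/def2-SVP in the gas phase, in electronic energy, between the minima at the two ends of the path. It also has a 16.4 kcal/mol reaction energy at ωB97M-V/def2-TZVP//B3LYP-D3(BJ)/def2-SVP in the gas phase, in electronic energy, between the minima at the two ends of the path.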